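What can be read off the drawings before any energy is asked for? The first partner, `[CH:6]#[N+:2][CH2-:4]`, is a three-atom chain: C6 bears one hydrogen, N2 carries the formal positive charge, and the methylene end C4 carries the formal negative charge. The second partner, `CN(C)/[CH:8]=[CH:7]/C#N`, has a dimethylamino group on C8 and a cyano group on C7. In the product `CN(C)[C@H:8]1[CH:6]=[N:2][CH2:4][C@@H:7]1C#N` a five-membered ring has closed. C6-C8 forms and C4-C7 forms in the same step.

How high should the climb be? The forecaster reasoned that C4 is the nucleophilic end of the chain and mistook C7, next to the cyano group, for the electrophilic end of the alkene, which is in fact C8. On that mistaken premise it took the pairing of C4 with C7 to be matched, and it reasoned that the unstabilised three-atom partner is high in energy, so the barrier should be small. Loss of the alkene's own conjugation was expected to cost something. For the reaction energy, the forecaster argued that pi bonds are traded for two new sigma bonds in an easy ring, so a strong release was expected.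

A number needs its convention: the level is ωB97M-V/def2-TZVP//B3LYP-D3(BJ)/def2-SVP in the gas phase and the energies are given in electronic energy, unless something else is named; a barrier is counted from the separated molecules. With that fixed, the saddle point has a barrier in electronic energy above the separated molecules at ωB97M-V/def2-TZVP//B3LYP-D3(BJ)/def2-SVP in the gas phase that comes to 7.6 kcal/mol. The blind forecast of 7.0 kcal/mol for the barrier in electronic energy above the separated molecules at ωB97M-V/def2-TZVP//B3LYP-D3(BJ)/def2-SVP in the gas phase lies 0.6 kcal/mol under the calculated value and counts as a hit. On the energy of the whole step, the blind forecast of -58.0 kcal/mol for the reaction energy in electronic energy between the separate, relaxed molecules of the two sides at ωB97M-V/def2-TZVP//B3LYP-D3(BJ)/def2-SVP in the gas phase lies 6.8 kcal/mol over the calculated value.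

Which kind of energy is meant? One step on, going from electronic energy to electronic energy with zero-point energy at B3LYP-D3(BJ)/def2-SVP in the gas phase raises the barrier, counted from the separated molecules, by 1.7 kcal/mol. For the enthalpy, going from electronic energy to enthalpy at B3LYP-D3(BJ)/def2-SVP in the gas phase moves the barrier, counted from the separated molecules, by 0.8 kcal/mol, which counts as about the same. With thermal and entropic terms included, the same saddle point shows a barrier in free energy (low modes after Grimme, 1 atm) above the separated molecules at ωB97M-V/def2-TZVP//B3LYP-D3(BJ)/def2-SVP in the gas phase that comes to 21.8 kcal/mol. The standard state of a free energy for dissolved species is a fixed reference concentration of one mole per litre, in place of the reference pressure used for a gas. In that state the computation yields a barrier in free energy (low modes after Grimme, 1 M) above the separated molecules at ωB97M-V/def2-TZVP//B3LYP-D3(BJ)/def2-SVP in the gas phase that comes to 19.9 kcal/mol.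

From where is the count taken? The two partners can form a complex, and from it the climb comes out as a barrier in electronic energy above the complex of the two partners at ωB97M-V/def2-TZVP//B3LYP-D3(BJ)/def2-SVP in the gas phase that comes to 14.1 kcal/mol.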